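Take the groups on the reacting atoms in this step: `COC(=O)[CH:7]=[N+:6]=[N-:9].c1ccc([C:2]#[CH:1])nc1>>COC(=O)[C@H:7]1[N:6]=[N:9][CH:1]=[C:2]1c1ccccn1`. The methyl ester group sits on C7, which also carries one hydrogen and is joined to N6; N6 in turn is joined to the end nitrogen N9. The pyridine ring sits on C2, attached through the ring carbon next to the ring nitrogen. C1, the other alkyne carbon, carries just one hydrogen. The step drawn here, read from left to right, is a 1,3-dipolar cycloaddition of a diazo compound to an alkyne.

Two bonds have to form, C7-C2 and N9-C1. The drawing joins the carbon with the ester group to the carbon with the pyridine ring, and the end nitrogen to the carbon with the hydrogen. The drawn product is a five-membered ring holding C7, N6, N9, C1 and C2. C7-N6, double in the diazo compound, drops to a single bond. C2-C1 is a triple bond on the left and a double bond in the ring. The plus charge on N6 and the minus charge on N9 are gone from the ring as drawn. Neither the ester group nor the pyridine ring takes part in a new bond.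

The drawing leaves open what the step costs and where along the path that cost falls. Unless something else is named, barriers are counted from the complex of the two partners and given in electronic energy, in the gas phase, at B3LYP-D3(BJ)/def2-SVP. The bond orders are of Wiberg's kind, in the IAO basis.

Where does the transition state lie? 34% of the stretch of the path in which the bonds change lies before the transition state. At that place the atoms to watch are C7 and C2, and N9 and C1. 34% of the way along the stretch of the path in which the bonds change, the electronic energy at B3LYP-D3(BJ)/def2-SVP in the gas phase lies 21.1 kcal/mol above the complex of the two partners; C7-C2 measures 2.22 Å (bond order 0.30), N9-C1 measures 2.19 Å (0.32).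

How high is the barrier? The calculation gives a 21.1 kcal/mol barrier above the complex of the two partners, in electronic energy at B3LYP-D3(BJ)/def2-SVP in the gas phase. Right beside it stands a 23.5 kcal/mol barrier above the complex of the two partners, in electronic energy at ωB97M-V/def2-TZVP//B3LYP-D3(BJ)/def2-SVP in the gas phase.

How far have the two forming bonds come at the transition state? At the transition state the two forming bonds stand, on average, at 29% of their change in bond order; under 40% counts as early and over 60% as late, so it is early; the per cent of the stretch measures something else, the place on the way. The path has a single stage.

On the way to the ring, look again at C7-C2 and N9-C1. 97% of the way along the stretch of the path in which the bonds change, the electronic energy at B3LYP-D3(BJ)/def2-SVP in the gas phase lies 28.6 kcal/mol below the complex of the two partners; C7-C2 measures 1.55 Å (bond order 0.95), N9-C1 measures 1.52 Å (1.04). The path goes on beyond the point at 97% of that stretch: the energy there is still 13.1 kcal/mol above the minimum at the product end of the path. The step as a whole has a reaction energy that comes to -41.7 kcal/mol between the minima at the two ends of the path, in electronic energy at B3LYP-D3(BJ)/def2-SVP in the gas phase.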